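`O=[C:3]([O:7][CH3:2])[NH:9]O`

What happens to the atoms of this molecule when it splits into two, and how high is the barrier of that step?

The ring to look at has four atoms at the saddle point, C2, O7, C3 and N9, and the reaction as drawn is `O=[C:3]([O:7][CH3:2])[NH:9]O>>O[NH:9][CH3:2].O=[C:3]=[O:7]`. In this step a carbon-nitrogen bond forms, a carbon-nitrogen bond breaks, a carbon-oxygen bond breaks and a carbon-oxygen single bond becomes a double bond; the steps of its class, steps that start from one molecule, taken from two public data sets and computed anew, all share this pattern of bonds between the same elements. In the steps of one class the same bonds change and the same ones share an atom; the members have at most 10 non-hydrogen atoms.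

Start with the reactant, `O=[C:3]([O:7][CH3:2])[NH:9]O`, a methyl carbamate with a hydroxyl group on its nitrogen. Its carbonyl carbon is C3, which bears a doubly bonded oxygen and has single bonds to O7 and to N9. O7 links C3 to the methyl carbon C2, which bears three hydrogens. N9 bears one hydrogen and the hydroxyl group. Two bonds break, C2-O7 and N9-C3. C2-N9 is the one bond that forms, and C3-O7 rises to a double bond. New in the products are the methyl group on N9 in `O[NH:9][CH3:2]`, where N9 now bears C2, the hydroxyl group and one hydrogen, and the second carbon-oxygen double bond at C3 in `O=[C:3]=[O:7]`, where C3 bears two doubly bonded oxygens and no other atom.

One level throughout, B3LYP-D3(BJ)/def2-SVP, gas phase, geometries and harmonic frequencies included; in this class one molecule passes through the saddle point; each barrier is taken from the minimum at the reactant end of the path. At absolute zero the vibrations still hold energy, the zero-point energy; its change up to the saddle point corrects the electronic barrier. This step's barrier: 59.9 kcal/mol in electronic energy, 57.8 kcal/mol with zero-point energy; the correction is -2.1 kcal/mol. -1.9 kcal/mol is the median correction over 123 of the class's steps, and -2.9 kcal/mol to -1.2 kcal/mol holds four in five of them; the step told here lies inside that range. Taking 1.9 kcal/mol off the electronic barrier of each of these steps gave the one with zero-point energy to within 1.0 kcal/mol in at least four cases in five: the margin to keep. On this step the rule predicts 58.0 kcal/mol, the calculation finds 57.8 kcal/mol, 0.2 kcal/mol away, inside the margin.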